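In `C=[C:7]1C[CH:5]=[N:4][C:6]1=O>>C=[C:7]1C[CH:5]1[N:4]=[C:6]=O` one bond has to be made, C7-C5, and one has to be broken, C6-C7. Steps of two public data sets, computed anew, with the same pattern of forming, breaking and order-changing bonds between the same elements make up its class. The reactant `C=[C:7]1C[CH:5]=[N:4][C:6]1=O` is a five-membered ring of C7, an unlabelled methylene carbon, C5, N4 and C6, and every atom in it is formally neutral. It has three double bonds: an exocyclic one from C7 to a terminal methylene group, the imine double bond between C5 and N4 within the ring, and the carbonyl double bond from C6 to its oxygen. C6 thus stands between N4 and C7 as the carbonyl carbon of the ring. C5 bears one hydrogen and is bonded to the ring methylene carbon, and C7, which bears no hydrogen, is bonded to that same carbon. C5 and C7 are therefore two ring atoms with a single carbon between them. Loss of C6-C7 opens the five-membered ring at the carbonyl carbon, and the new bond C7-C5 closes a ring on the other side. In the same step, C6-N4 rises to a double bond and C5-N4 drops to a single bond. At the saddle point, the reacting atoms C5, N4, C6 and C7 form a ring of four atoms. The product `C=[C:7]1C[CH:5]1[N:4]=[C:6]=O` is a methylenecyclopropane: its new three-membered ring consists of C7, C5 and the methylene carbon, and C5 now bears an isocyanate group, attached through N4, with C6 as the central carbon of that group.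

Counted from the minimum at the reactant end of the path: electronic energies, gas phase, geometries from B3LYP-D3(BJ)/def2-SVP throughout. This step's barrier is 78.1 kcal/mol at M06-2X/def2-TZVP and 80.5 kcal/mol at ωB97M-V/def2-TZVP: it moves by +2.4 kcal/mol. Eight of ten of the 135 steps of its class computed alike show a move between -1.7 kcal/mol and +2.5 kcal/mol, with a median of +0.7 kcal/mol: this step lies inside that span. What to allow for on a next step of this class computed alike: 2.4 kcal/mol around the barrier at M06-2X/def2-TZVP with the class's median added, as in eight of ten or more of these steps. For this step the sum is 78.8 kcal/mol and the barrier at ωB97M-V/def2-TZVP 80.5 kcal/mol: 1.7 kcal/mol apart, within the allowance; taken as it is, the barrier at M06-2X/def2-TZVP misses that at ωB97M-V/def2-TZVP by 2.4 kcal/mol; this step is itself among the 135 steps counted.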